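`N#CC[C:5]#[N+:1][S-:2].C[C:4](C)=[CH:6]OC(F)(F)F>>C[C:4]1(C)[S:2][N:1]=[C:5](CC#N)[C@H:6]1OC(F)(F)F`

`FC(F)[C:5]#[N+:1][S-:2].C[C:4](C)=[CH:6]OC(F)(F)F>>C[C:4]1(C)[S:2][N:1]=[C:5](C(F)F)[C@H:6]1OC(F)(F)F`

The two reactions drawn here belong to one class: read from left to right, each is a 1,3-dipolar cycloaddition of a nitrile sulfide to an alkene.

The single change between the two structures is the group on C5, an atom that takes on a new bond in the reaction. The cyanomethyl member carries a methylene carbon bearing a cyano group there, and the difluoromethyl member carries a carbon bearing one hydrogen and two fluorines. Everything else in the two drawings is shared.

Each nitrile sulfide is a chain of three reacting atoms: C5 is triple-bonded to N1, N1 carries a formal positive charge, and the terminal S2 carries a formal negative charge. The alkene is the same molecule in both reactions, an enol ether. C4 bears two methyl groups, and C6, at the other end of the double bond, bears one hydrogen and a trifluoromethoxy group.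

In both reactions, two bonds form, C5-C6 and S2-C4, and no bond breaks. C6-C4 drops to a single bond. C5-N1, a triple bond in the reactant, is drawn as a double bond in the product.

Each product is a neutral five-membered ring made up of S2, N1, C5, C6 and C4. The two methyl groups stay on C4, the hydrogen and the trifluoromethoxy group stay on C6, and the group that differs stands on C5, outside the ring.

For either member a barrier is the height above the separated molecules; both media are asked on one set of geometries, optimised in the gas phase; electronic energy and the level B3LYP-D3(BJ)/def2-SVP hold for every barrier here; gaps of 1.0 kcal/mol or less are left uncalled. In the gas phase the calculation gives 3.8 kcal/mol for the cyanomethyl member and 4.3 kcal/mol for the difluoromethyl member: the two lie 0.5 kcal/mol apart, too close to call. The cyanomethyl member's barrier stands at 7.4 kcal/mol and the difluoromethyl member's at 6.3 kcal/mol in a conductor-like polarizable continuum model of acetonitrile: the two lie 1.1 kcal/mol apart, and the difluoromethyl member has the lower barrier. Set against the gas phase, the conductor-like model of acetonitrile moves the cyanomethyl member's barrier by +3.6 kcal/mol and the difluoromethyl member's by +2.0 kcal/mol; taken as the difluoromethyl member's barrier less the cyanomethyl member's, the gap is +0.5 kcal/mol in the gas phase and -1.1 kcal/mol in the conductor-like model of acetonitrile, a move of 1.6 kcal/mol. Taking the counted pairs of the class together, 522 pairs of 364 reactions, a gap moves by 0.6 kcal/mol in the median where a barrier moves by 2.9 kcal/mol (sizes alone), and by 1.2 kcal/mol or less in eight pairs of ten; 284 of the pairs have a gap that is called in the gas phase: in the conductor-like model of acetonitrile the order is kept in 235 of these, turned round in 1 and too close to call in 48; this pair is one of those counted. With a further pair of the class in view, the gap in the gas phase stands for the gap in the conductor-like model of acetonitrile, give or take 1.2 kcal/mol in eight cases of ten; against a gap's 0.6 kcal/mol, a barrier's own median move is 2.9 kcal/mol: twice as much or more; how true the continuum model is lies outside these numbers. This pair's own move of the gap, 1.6 kcal/mol, lies beyond the 1.2 kcal/mol of eight in ten; the order of the two is too close to call in the gas phase and called in the conductor-like model of acetonitrile, with the difluoromethyl member the lower.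

How often such an estimate holds was counted on some computed cases of the class; for further cases it may hold less often.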